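The bonds to account for are labelled in `CO[CH2:3][C@H:6](C)[O:4][C:1](SC)=[S:5]>>CO/[CH:3]=[CH:6]/C.CS[C:1](=[O:4])[SH:5]`: H3-S5 is the one new bond, while H3-C3 and C6-O4 are the two that break. The step drawn here, read from left to right, is a Chugaev elimination.

What is the starting molecule? It is `CO[CH2:3][C@H:6](C)[O:4][C:1](SC)=[S:5]`. Its carbon skeleton is a chain of three atoms: C3, C6 and a methyl carbon. O4 joins C6 to C1, and C1 carries S5 as a doubly bonded sulfur, along with a methylthio group.

What does this step bear at the reacting atoms? C3 carries a methoxy group, and H3 is one of its two hydrogens. C6 is a stereocentre as drawn, with a methyl group, one hydrogen, O4 and C3 on it. C1 carries the methylthio group, which stays on that carbon in the product.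

Where does the hydrogen go? H3 starts on C3 and ends on S5, the sulfur of the doubly bonded pair at C1. At the saddle point the reacting atoms H3, C3, C6, O4, C1 and S5 form a ring of six atoms.

What becomes of the remaining bonds? C3-C6 rises to a double bond. O4-C1 rises to a double bond, and C1-S5 drops to a single bond. C1 is bonded to three atoms on both sides of the reaction: O4, S5 and the sulfur of the methylthio group. Its double bond moves from S5 to O4.

What comes out? Two molecules do. The alkene `CO/[CH:3]=[CH:6]/C` has the methoxy group on C3 and the methyl group on C6, trans across the double bond. C3 and C6 now carry one hydrogen each, and C6 is a stereocentre no longer. The other product, `CS[C:1](=[O:4])[SH:5]`, has O4 doubly bonded to C1, the methylthio group on C1, and the former H3 on S5 as a thiol hydrogen.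

A bond's progress is the share made of its change in Wiberg bond order from end to end of the path; the energies, electronic, in the gas phase, at B3LYP-D3(BJ)/def2-SVP, count from the minimum at the reactant end of the path. This step's barrier is 31.9 kcal/mol and its reaction energy +0.7 kcal/mol. The saddle point has H3-S5 at 1.85 Å (bond order 0.29), H3-C3 at 1.23 Å (bond order 0.60) and C6-O4 at 2.15 Å (bond order 0.25).

There the three forming and breaking bonds have come 45% of their way on the mean; in its class, 110 steps computed alike, the median is 46% and eight of ten lie between 41% and 50%: this step lies inside that span. These steps split at their median reaction energy, +5.0 kcal/mol: the less uphill half has its saddle points at a median of 44%, the other half at 47%: in this class the bonds have come less far at the saddle points of the less uphill steps; this step is of the less uphill half. Three classes, computed alike and ordered by their median reaction energies, each with that median and, behind it, the median of how far the bonds have come at its saddle points: 127 steps of the kind a 1,2-shift of hydrogen in a singlet carbene: -55.2 kcal/mol, 48%; 38 steps of the kind a concerted [3,3] rearrangement of an O-allylic thiono compound to the S-allylic thiolo compound: -10.3 kcal/mol, 43%; this step's own class, 110 steps: +5.0 kcal/mol, 46%. Eight of ten or more of the steps of this step's class keep within 5 points of its median; allow for as much on a next step of the class; less far the less uphill that next step is.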